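What the forecaster could see: the two drawn structures, the bonds that change, and what was asked. What it could not see: any length, bond order, charge or energy of the calculation.

The step is `[H]/N=[CH:9]/[CH2:4]C/[C:7](C)=[CH:3]/O>>[H]/N=[CH:9]/[C@H:3](O)[C:7]1(C)C[CH2:4]1`. Reading the drawing for myself: the reactant `[H]/N=[CH:9]/[CH2:4]C/[C:7](C)=[CH:3]/O` is an open chain, and the product `[H]/N=[CH:9]/[C@H:3](O)[C:7]1(C)C[CH2:4]1` carries a three-membered ring. C4-C9 breaks. C3-C9 forms, and C4-C7 forms, which closes the ring. The hydroxyl group sits on C3 and a methyl group on C7 on both sides. The four reacting atoms make a four-membered ring at the transition state.

Now the forecast, retold briefly. The forecaster pictured the imine carbon shifting from one carbon to another while the methylene carbon closes the small ring. It reasoned that the migrating carbon would be poorly bonded to either partner at the transition state. It also reasoned that the cost of the forming small ring would be paid there. The forecaster thought the methyl group and the nitrogen could soften this somewhat by taking up charge or spin. From this it expected a high barrier all the same. The forecaster assumed that the product would lie somewhat above the reactant, since it thought the small ring and the lost enol would both cost energy. That should push the transition state toward the product side, but the forecaster judged the push to be limited and guessed a central one. For the lengths, it expected the breaking bond to be long there. It expected the ring-closing bond to be longer than that, since it thought the closure would come behind the migration.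

Bond orders (Wiberg, IAO basis) and IAO charges are ours, at B3LYP-D3(BJ)/def2-SVP on the geometries of the RGD1 data set. The saddle point and the energies are that set's own: electronic energies at B3LYP-D3/TZVP in the gas phase, each side as the set optimised it. The set assigned the saddle point to this reaction with a trained classifier, and it reports no path followed from it at a DFT level.

Geometry comes next in these notes. At the saddle point the calculation gives 2.02 Å for C4-C7 and 1.63 Å for C3-C9 and 1.89 Å for C4-C9 at the transition state. The bond orders that go with them are a bond order of 0.29 for C4-C7, a bond order of 0.81 for C3-C9 and a bond order of 0.64 for C4-C9. The migrating carbon, C9, is thus more firmly bonded than the forecaster guessed, above all to C3. For the former double bond the calculation gives a bond order of 1.06 for C7-C3. On how far each has come: C3-C9 has made 83% of its change in bond order, and C4-C7 has made 34% of its change in bond order. For the breaking bond, C4-C9 has made 36% of its change in bond order. As an overall figure, on average the three forming and breaking bonds stand at 51% of their change in bond order. The charges there show C4 with a charge of -0.29 e and C7 with a charge of 0.16 e.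

Then the energies. The calculation gives a 78.0 kcal/mol barrier above the reactant. Beside it stands a reaction energy that comes to 7.8 kcal/mol. For the way back the calculation gives a reverse barrier above the product that comes to 70.1 kcal/mol.

Verdicts, item by item. On the position of the transition state: the blind forecast that the transition state would be central holds: the transition state is central. On the ring-closing bond: the blind forecast of 2.20 Å for C4-C7 at the transition state came out 0.18 Å too long. On the breaking bond: the forecast of 2.10 Å for C4-C9 came out 0.21 Å too long. On the barrier: the blind forecast of 54.0 kcal/mol for the barrier came out 24.0 kcal/mol too low.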